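Which bonds have to be made and broken between the labelled atoms of `C[C:9](C)=[CH2:3].C[N:4](N)[C:2](=O)O>>C[C:9](C)([CH2:3][C:2](=O)O)[N:4](C)N`? A carbon-carbon bond forms, a carbon-nitrogen bond forms, a carbon-nitrogen bond breaks and a carbon-carbon double bond becomes a single bond: this step and the other members of its class, steps that start from two molecules, taken from a public data set and computed anew, share this pattern of bonds. In the steps of one class the same bonds change and the same ones share an atom; the members have at most 10 non-hydrogen atoms.

What are the two molecules? The alkene `[CH2:3]=[C:9](C)C` has four carbons. Its double bond joins C3, a terminal methylene carbon with two hydrogens, to C9, which bears two methyl groups and no hydrogen. The other molecule, `C[N:4](N)[C:2](=O)O`, is a carbamic acid. Its carboxyl carbon C2 carries a carbonyl oxygen and a hydroxyl group and is bonded to N4. Besides C2, N4 bears a methyl group and an amino group, and it has no hydrogen of its own.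

Which atom meets which? C2-C3 is a new bond, joining the carboxyl carbon to the methylene end of the alkene. N4-C9 is the other new bond, joining the nitrogen to the carbon with the two methyl groups. N4-C2 breaks, the link between the nitrogen and the carboxyl carbon in the acid. C9-C3 drops to a single bond.

What do the reacting atoms form on the way? At the saddle point C2, C3, C9 and N4 form a ring of four atoms.

What is new in the product? In `C[N:4](N)[C:9](C)(C)[CH2:3][C:2](=O)O` the two molecules have become one, a carboxylic acid. C3 is now a methylene carbon that bears the carboxyl group and links it to C9. C9 now has four non-hydrogen neighbours, with N4 and C3 beside its two methyl groups. N4 bears C9 in place of C2.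

On geometries from B3LYP-D3(BJ)/def2-SVP throughout: electronic energies in the gas phase, with barriers from the separated molecules. This step's barrier is 56.6 kcal/mol at M06-2X/def2-TZVP and 55.1 kcal/mol at ωB97M-V/def2-TZVP: it moves by -1.5 kcal/mol. Of its class 217 steps are computed alike: for them that move has a median of -0.9 kcal/mol, and eight of ten lie between -2.0 kcal/mol and +0.2 kcal/mol: this step lies inside that span. The class's median move, -0.9 kcal/mol, is smaller than the allowance, so it is the allowance that counts; for a next step of this class computed alike, add the class's median to its barrier at M06-2X/def2-TZVP and allow 1.1 kcal/mol either way for the barrier at ωB97M-V/def2-TZVP: of the steps counted, eight of ten or more bear that out. If nothing is added, this step's barrier at M06-2X/def2-TZVP is 1.5 kcal/mol off the one at ωB97M-V/def2-TZVP; the sum with the median, 55.7 kcal/mol, is 0.6 kcal/mol off, within the allowance. This step is one of the 217 steps counted.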